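`Cl[C:7]#[N+:4][O-:5].CO[C:8]1=[CH:9]CCCC1`

A chlorine atom sits on C7 and a methoxy group on C8 in `Cl[C:7]#[N+:4][O-:5].CO[C:8]1=[CH:9]CCCC1>>CO[C@:8]12CCCC[C@H:9]1[C:7](Cl)=[N:4][O:5]2`. The step drawn here, read from left to right, is a 1,3-dipolar cycloaddition of a nitrile oxide to an alkene.

What is each molecule on the left? In `[O-:5][N+:4]#[C:7]Cl`, C7 carries the chlorine atom and is triply bonded to N4. N4 has a formal positive charge and is bonded to O5, which has a formal negative charge. The partner, `CO[C:8]1=[CH:9]CCCC1`, is a six-membered carbon ring with one double bond and a methoxy group on one end of that bond. That double bond is C8-C9, and C9 carries one hydrogen atom.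

What stands on the right? The product `CO[C@:8]12CCCC[C@H:9]1[C:7](Cl)=[N:4][O:5]2` holds two fused rings, one of six members and one of five. The ring of five runs through C7, N4, O5, C8 and C9, and it shares C8-C9 with the carbon ring. C8 and C9 are drawn with a defined configuration.

Which bonds change? C7-C9 and O5-C8 are new bonds, and no bond breaks as drawn. C8-C9 drops to a single bond, and C7-N4 drops to a double bond. The formal charges on N4 and O5 are gone, and C8 now carries two oxygen atoms, that of the methoxy group and O5.

One set of geometries, optimised at B3LYP-D3(BJ)/def2-SVP, serves both levels; all energies are electronic energies in the gas phase; by reaction energy is meant the difference between the separate, relaxed molecules of the two sides. From B3LYP/def2-SVP to B3LYP-D3(BJ)/def2-SVP this step's reaction energy goes from -48.7 kcal/mol to -56.3 kcal/mol, a shift of -7.6 kcal/mol. For this class (1,539 counted steps), the median shift is -7.3 kcal/mol, with eight of ten between -8.8 kcal/mol and -5.9 kcal/mol; this step, one of those counted, lies inside that span. For a further step in this class, take 7.3 kcal/mol off its reaction energy at B3LYP/def2-SVP to estimate the one at B3LYP-D3(BJ)/def2-SVP, usually to within 1.5 kcal/mol, as far as that span reaches from the median; what the margin covers is the shift's spread among the counted steps, not the error of either level. This step by the rule: -48.7 kcal/mol less 7.3 kcal/mol comes to -56.0 kcal/mol, where B3LYP-D3(BJ)/def2-SVP gives -56.3 kcal/mol; the difference, 0.3 kcal/mol, is inside the margin.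

How often such an estimate holds was counted on some computed cases of the class; for further cases it may hold less often.

This step's reaction energy is better taken from ωB97M-V/def2-TZVP, which on the same geometries gives -64.8 kcal/mol.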